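`CC(C)(C)[N+:6](=[CH2:9])[O-:2].N#C[C:8](C#N)=[CH2:5]`

Before any energy is quoted, what has to be made and what has to give way? C9-C5 forms and O2-C8 forms. Those are the two new bonds. Beside them, C9-N6 drops to a single bond, and C5-C8 drops to a single bond. The whole change, with labels on the reacting atoms, is `CC(C)(C)[N+:6](=[CH2:9])[O-:2].N#C[C:8](C#N)=[CH2:5]>>CC(C)(C)[N:6]1[CH2:9][CH2:5][C:8](C#N)(C#N)[O:2]1`.

What do the drawn structures say about the partners? The one partner, `CC(C)(C)[N+:6](=[CH2:9])[O-:2]`, carries a tert-butyl group on N6, a methylene end at C9 and a negatively charged oxygen O2 on the positively charged nitrogen. The other partner, `N#C[C:8](C#N)=[CH2:5]`, has a methylene end at C5 and two cyano groups on C8. The product `CC(C)(C)[N:6]1[CH2:9][CH2:5][C:8](C#N)(C#N)[O:2]1` is a ring of five atoms, with both cyano groups on the carbon next to the ring oxygen. The two methylene ends are joined to each other, and the oxygen is joined to the carbon that bears the cyano groups.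

Three things are open. Where on the path does the transition state lie? How high is it? Do the two new bonds close together or one after the other?

None of these can be asked without a measure for a bond, so the measure has to be fixed: the charges are IAO charges and the bond orders are of Wiberg's kind, in the IAO basis. An energy needs a convention as well, and it is this: barriers are counted from the complex of the two partners; unless something else is named they are given in electronic energy, in the gas phase, at B3LYP-D3(BJ)/def2-SVP.

Now walk from the reactant end. The place to stop is the top of the climb, and what to look at there is the pair of distances between the two methylene carbons and between the oxygen and the substituted carbon. In the calculation, at 31% of the stretch of the path in which the bonds change the electronic energy at B3LYP-D3(BJ)/def2-SVP in the gas phase is 5.1 kcal/mol above the complex of the two partners, with C9-C5 at 2.03 Å (bond order 0.48), O2-C8 at 2.44 Å (0.18). How high is that as a barrier? The optimised path has a barrier in electronic energy above the complex of the two partners at B3LYP-D3(BJ)/def2-SVP in the gas phase that comes to 5.1 kcal/mol. A sceptic asks whether a second method on the same geometry says the same height; the single-point energy yields a barrier in electronic energy above the complex of the two partners at ωB97M-V/def2-TZVP//B3LYP-D3(BJ)/def2-SVP in the gas phase that comes to 9.0 kcal/mol.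

What remains to be done beyond the top? The thing to watch next is the oxygen end of the ring, with the carbon end kept in view beside it. Further toward the product, at 76% of the stretch of the path in which the bonds change the electronic energy at B3LYP-D3(BJ)/def2-SVP in the gas phase is 2.9 kcal/mol below the complex of the two partners, with C9-C5 at 1.60 Å (bond order 0.91), O2-C8 at 1.93 Å (0.50).

That leaves the question of sequence, which needs a statement on the whole path and not on single stops. By the computed bond orders, along the path C9-C5 changes before O2-C8.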